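`c1(ccc(cc1)C)[C@@H]([NH:4][C:8]([N:2]1[CH2:6][C@@H:1]([CH2:9][C@@H:5]([CH2:3]1)[CH3:10])[CH3:7])=O)c1c(O)ccc2c1cccc2`

Both sides of this step carry the same bonds: we keep the urea carbon C8 joined to N2 and N4, the methine on N4 keeps its tolyl ring and its naphthol, and the methyls C7 and C10 stay on C1 and C5. We draw start and end alike: `c1(ccc(cc1)C)[C@@H]([NH:4][C:8]([N:2]1[CH2:6][C@@H:1]([CH2:9][C@@H:5]([CH2:3]1)[CH3:10])[CH3:7])=O)c1c(O)ccc2c1cccc2` We find the moving atoms in the ring, along C6-C1-C9-C5-C3-N2, with the bond N2-C6 closing it. The step is a piperidine ring passing out of its chair. We follow those ring atoms and let the rest of the molecule come along. The origin of energies and geometries is a neural network potential, OrbMol v2.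

The forecaster, shown only the drawing and the motion, began from the ring's best arrangement, with both methyls equatorial and cis across the ring, and reasoned that leaving the chair gave up full staggering around the carbon-carbon bonds with no axial relief to pay for it. It then took N2 as nearly planar within the urea, sharing its lone pair with C8, and judged that this softened the torsions around N2 and took something off both the barrier and the twist-boat. The methyls, it thought, worked the other way, since C7 and C10 could not both stay cleanly equatorial in a twist-boat, and whichever turned isoclinal would press on hydrogens at C9 or beside N2, leaving the opposing influences roughly cancelling. It set aside the diaryl methine on N4, the urea plane and the naphthol hydroxyl, whose hydrogen bond to the carbonyl oxygen on C8 could survive throughout. It committed to a sizeable barrier through a half-chair-like region around C9, with the twist-boat well above the start.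

Now we put the computed geometries on the board. In the chair, C7 on C1 is equatorial and C10 on C5 is equatorial. The two minima are a chair and a twist-boat. In the chair the ring's puckering amplitude is 0.56 Å, at the top 0.60 Å, in the twist-boat 0.76 Å. We turn to the urea nitrogen and write its angles beside the ring. At the top the sum of the three bond angles at N2 comes to 360°; it is about 350° in the chair and about 355° in the twist-boat. The twist about C8-N2 (zero when flat) is about 0° at the top.

Energies are gas-phase electronic energy, measured from the starting form, unless noted. The board now carries a 6.7 kcal/mol barrier in electronic energy. One initial conformer stands behind the barrier. The second minimum sits 3.0 kcal/mol above the first in electronic energy. We also enter a return barrier of 3.7 kcal/mol in electronic energy. Adding the vibrations, we get a free energy barrier of 6.7 kcal/mol at 298 K (low modes after Grimme), and the free energy of the step at 298 K comes to 3.9 kcal/mol. The potential mimics ωB97M-V with def2-TZVPD.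

Where does that leave the forecast? On the barrier in electronic energy the forecaster gave 10.5 kcal/mol, which is 3.8 kcal/mol too high. On the end minus the start in electronic energy the forecaster named 5.5 kcal/mol, which is 2.5 kcal/mol too high. This is the first leg of a ring inversion; the way on to the other chair was not computed.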